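Look at `[C-:7]#[O+:4].CC(=O)[C:8](=O)[NH:3]O>>CC(=O)[C:8](=O)[C:7](=[O:4])[NH:3]O` and read off what sits on the reacting atoms. C8 is a carbonyl carbon, with an acetyl group on one side and N3 on the other; N3 bears one hydrogen and a hydroxyl group; C7 is the carbon of carbon monoxide, bonded to O4 alone. In this step, as in every member of its class, a carbon-carbon bond forms, a carbon-nitrogen bond forms, a carbon-nitrogen bond breaks and a carbon-oxygen triple bond becomes a double bond; the members are steps that start from two molecules, all from a public data set and recomputed here. Of a structure only the changing bonds, and which of them have an atom in common, decide on membership; 10 non-hydrogen atoms is the largest member's size. What are the two molecules? One is carbon monoxide, drawn with a formal negative charge on C7 and a formal positive charge on O4. The other is the hydroxamic acid of pyruvic acid, a chain with two adjacent carbonyl carbons that ends at N3. Which bonds change? C7-C8 forms, N3-C7 forms and N3-C8 breaks, so C7 comes to stand between two atoms that were bonded to each other. C7-O4 is drawn as a triple bond on the left and as a double bond on the right. Where do you find a ring? At the saddle point: there C7, C8 and N3 form a ring of three atoms, and O4 lies outside it. And what is new in the product? A carbonyl group at C7, which now bears O4, C8 and N3, with both formal charges gone. Gas phase, electronic energies, barriers from the separated molecules; the geometries come from B3LYP-D3(BJ)/def2-SVP. This step's barrier reads 51.3 kcal/mol at B3LYP-D3(BJ)/def2-SVP and 57.5 kcal/mol at ωB97M-V/def2-TZVP, a move by +6.2 kcal/mol. Eight of ten of the 68 steps of its class computed alike show a move between +6.4 kcal/mol and +11.5 kcal/mol, with a median of +8.7 kcal/mol: this step lies under the lower end of that span. The barrier at ωB97M-V/def2-TZVP of a next step computed alike is estimated by its barrier at B3LYP-D3(BJ)/def2-SVP with the class's median added, give or take 2.8 kcal/mol: the sum lay that near in eight of ten or more of the steps counted. This step's own barriers, 51.3 kcal/mol at B3LYP-D3(BJ)/def2-SVP and 57.5 kcal/mol at ωB97M-V/def2-TZVP, differ by 6.2 kcal/mol; the class's median added gives a sum of 60.0 kcal/mol, 2.5 kcal/mol away: within the allowance; the allowance is the longer of the span's two sides from the median, so a step beyond the end nearer the median can still lie within the allowance. This step is itself among the 68 steps counted.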